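`CCC/[C:9](C)=[S+:8]/[O-:4].CC(C)[C:6]#[CH:3]`

Five reacting atoms, C9, S8, O4, C6 and C3, form the ring at the saddle point of the step `CCC/[C:9](C)=[S+:8]/[O-:4].CC(C)[C:6]#[CH:3]>>CCC[C@:9]1(C)[S:8][O:4][C:6](C(C)C)=[CH:3]1`. The step drawn here, read from left to right, is a 1,3-dipolar cycloaddition of a sulfine (a thiocarbonyl oxide) to an alkyne. The structures show what has to change. C9 carries a methyl and a propyl group and is doubly bonded to S8, which bears a formal positive charge; O4, attached to S8, bears the formal negative charge. In the alkyne, C3 is the terminal carbon with its one hydrogen, and C6 carries the isopropyl group. Two bonds form: C9-C3 closes one side of the new ring and O4-C6 closes the other. C9-S8 drops to a single bond. C3-C6, a triple bond in the alkyne, stands as a double bond in the product, a five-membered ring with S8 and O4 as neighbours and no formal charges.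

The saddle point and the minima on both sides were optimised at B3LYP-D3(BJ)/def2-SVP; each further level here is a single point on those geometries. How high is the barrier of this step, and how far does its number differ from one level to another? And what separates the two sides of the reaction in energy?

What follows is electronic energy at B3LYP-D3(BJ)/def2-SVP in the gas phase wherever nothing else is named, with each barrier counted from the separated molecules. For this step the calculation finds a 13.0 kcal/mol barrier in electronic energy above the separated molecules at B3LYP-D3(BJ)/def2-SVP in the gas phase. The two sides stand apart by a -61.2 kcal/mol reaction energy in electronic energy between the separate, relaxed molecules of the two sides at B3LYP-D3(BJ)/def2-SVP in the gas phase.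

The first single point replaces the basis set and nothing else. On these geometries it yields a 21.2 kcal/mol barrier in electronic energy above the separated molecules at B3LYP-D3(BJ)/def2-TZVP//B3LYP-D3(BJ)/def2-SVP in the gas phase. The two sides then stand apart by a -42.3 kcal/mol reaction energy in electronic energy between the separate, relaxed molecules of the two sides at B3LYP-D3(BJ)/def2-TZVP//B3LYP-D3(BJ)/def2-SVP in the gas phase. Put as a shift, going from B3LYP-D3(BJ)/def2-SVP to B3LYP-D3(BJ)/def2-TZVP//B3LYP-D3(BJ)/def2-SVP, in electronic energy in the gas phase, raises the barrier, counted from the separated molecules, by 8.2 kcal/mol.

The second single point keeps this basis set and brings in another functional. The step now has a 23.7 kcal/mol barrier in electronic energy above the separated molecules at M06-2X/def2-TZVP//B3LYP-D3(BJ)/def2-SVP in the gas phase. For the two sides there is a -48.7 kcal/mol reaction energy in electronic energy between the separate, relaxed molecules of the two sides at M06-2X/def2-TZVP//B3LYP-D3(BJ)/def2-SVP in the gas phase. The shift reads as follows in full: going from B3LYP-D3(BJ)/def2-SVP to M06-2X/def2-TZVP//B3LYP-D3(BJ)/def2-SVP, in electronic energy in the gas phase, raises the barrier, counted from the separated molecules, by 10.7 kcal/mol.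

The third single point returns to the basis set of the optimisation, with a third functional. Its result for the step is an 18.2 kcal/mol barrier in electronic energy above the separated molecules at ωB97X-D/def2-SVP//B3LYP-D3(BJ)/def2-SVP in the gas phase. Between the two sides lies a -65.8 kcal/mol reaction energy in electronic energy between the separate, relaxed molecules of the two sides at ωB97X-D/def2-SVP//B3LYP-D3(BJ)/def2-SVP in the gas phase. Here, finally, going from B3LYP-D3(BJ)/def2-SVP to ωB97X-D/def2-SVP//B3LYP-D3(BJ)/def2-SVP, in electronic energy in the gas phase, raises the barrier, counted from the separated molecules, by 5.2 kcal/mol.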